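`O=[C:9]1[O:4][CH2:3][C@@H:2]1c1ncco1>>O=[C:9]=[O:4].c1coc([CH:2]=[CH2:3])n1`

`N#CC[C@H:2]1[CH2:3][O:4][C:9]1=O>>N#CC[CH:2]=[CH2:3].O=[C:9]=[O:4]`

Read from left to right, both reactions drawn here are of one class: each is a loss of carbon dioxide from a beta-lactone ([2+2] cycloreversion to an alkene).

The two structures differ at one position, the group on C2: an oxazol-2-yl ring in the oxazol-2-yl member, a cyanomethyl group in the cyanomethyl member. Each reactant is a four-membered cyclic ester, its ring made of three carbons and one oxygen. In both members the ring runs from C2 through C3, O4 and C9 back to C2: C2 is a ring methine and a stereocentre, C3 a methylene, O4 the ring oxygen, and C9 the carbonyl carbon, which carries the second oxygen outside the ring. No bond forms in either reaction as drawn; two bonds break, C2-C9 and C3-O4. C2-C3 rises to a double bond, and O4-C9 rises to a double bond. The varied group stands directly on C2, an atom of the breaking bond C2-C9, and next to C3; the oxazol-2-yl ring is joined through its carbon between nitrogen and oxygen, the cyanomethyl group through its methylene, with that methylene between C2 and the cyano group. The products are carbon dioxide, built from C9, O4 and the carbonyl oxygen, and an alkene built from C2 and C3, with the varied group on C2.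

A barrier means, for both members, the height above the reactant at its lowest located minimum; each structure is optimised at B3LYP-D3(BJ)/def2-SVP, and the harmonic frequencies are computed on it at the same level; which barrier is the lower is said only for gaps over 1.0 kcal/mol; all barriers here come from one level, B3LYP-D3(BJ)/def2-SVP, in the gas phase; the zero-point-corrected energy is the electronic energy plus the zero-point energy of the harmonic vibrations.

In electronic energy the calculation gives 36.9 kcal/mol for the oxazol-2-yl member and 40.3 kcal/mol for the cyanomethyl member, a gap of 3.4 kcal/mol with the oxazol-2-yl member as the lower.

The oxazol-2-yl member's barrier stands at 34.1 kcal/mol and the cyanomethyl member's at 37.4 kcal/mol in the zero-point-corrected energy; between the two lies a gap of 3.3 kcal/mol, the oxazol-2-yl member being the lower.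

Going from electronic energy to the zero-point-corrected energy, the barrier of the oxazol-2-yl member moves by -2.8 kcal/mol, that of the cyanomethyl member by -2.9 kcal/mol; with its sign, as the cyanomethyl member's barrier less the oxazol-2-yl member's, the gap reads +3.4 kcal/mol and then +3.3 kcal/mol: a move of 0.1 kcal/mol.

Among 196 counted pairs that 106 reactions of the class form, the median size of a barrier's move is 2.5 kcal/mol, that of a gap's move 0.2 kcal/mol; 0.3 kcal/mol or less is the move of eight gaps in ten; the order that is called in electronic energy, in 151 pairs, stands in the zero-point-corrected energy in 145, is turned round in none and is too close to call in 6; this pair is one of those counted.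

Where a further pair of the class comes in, the estimate of the gap in the zero-point-corrected energy is the gap in electronic energy, to within 0.3 kcal/mol in eight cases of ten; a barrier by itself moves by 2.5 kcal/mol in the median, at least twice as far as a gap (0.2 kcal/mol); the 0.3 kcal/mol comes from the spread of the gaps' moves and says nothing of the error of the harmonic treatment.

This pair's gap moves by 0.1 kcal/mol, within the allowance of 0.3 kcal/mol; the oxazol-2-yl member has the lower barrier in electronic energy and in the zero-point-corrected energy alike: the order holds.

How often such an estimate holds was counted on some computed cases of the class; for further cases it may hold less often.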